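`[Rh+2:2]<-1<-2<-3<-4(<-[n:6]5c([OH:7])c6cc(ccc6nc5-c5cccc(OC)[cH:4]5)N5CCCC5)(<-[cH]5[cH-]4[cH]1[cH]2[cH]53)[O:5]C(=[O:1])C`

The organic partner is a quinazoline, bound to Rh2 through its ring nitrogen N6; a hydroxyl group sits on one carbon beside N6, a methoxyphenyl group sits on the other, and a pyrrolidine ring hangs from the benzo ring through its nitrogen. The step takes this rhodium quinazoline complex to its metalated form: `[Rh+2:2]<-1<-2<-3<-4(<-[n:6]5c([OH:7])c6cc(ccc6nc5-c5cccc(OC)[cH:4]5)N5CCCC5)(<-[cH]5[cH-]4[cH]1[cH]2[cH]53)[O:5]C(=[O:1])C>>[Rh+2:2]<-1<-2<-3<-4<-5(<-[O:5]=C([OH:1])C)([c:4]6c(cccc6-c6nc7ccc(cc7c([n:6]65)[OH:7])N5CCCC5)OC)<-[cH-]5[cH]4[cH]1[cH]2[cH]35`. Coordinates and energies rest on the neural network potential OrbMol v2. An arrow marks a ligand atom that lends electrons to the metal, and neighbouring carbons with arrows are held side-on as one unit. Read that way, in the starting complex Rh2 bears cyclopentadienyl and acetate. O5 sits on the metal, and its partner O1 hangs free. On the aryl ring, C4 carries H4 and lies between the carbon bearing the methoxy group and the carbon joined to the quinazoline. In kind, the step is a metalation of an aromatic carbon by rhodium, with the proton passed to a bound carboxylate. As drawn, Rh2-C4 and H4-O1 form, and C4-H4 breaks. At the end, one chelate ring holds Rh2 through both N6 and C4, and the carboxylic acid stays on the metal through O5.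

The drawing leaves several matters open. Does C4 reach the metal before the step begins? The drawing omits it, but at the start C4 is in contact with Rh2. What charge does the whole complex carry? The whole holds a single positive charge overall, and no counterion was included. Where does the energy count begin? Opening the carboxylate chelate comes before this step and is not in the barrier.

Now take the shape at the three points, beginning with the new metal-carbon bond. Rh2-C4 passes from 2.39 Å in the reactant form to 2.15 Å at the transition state and to 2.03 Å in the product form. How far has the proton travelled at the saddle? In the reactant form C4-H4 is 1.11 Å, at the saddle point 1.30 Å, and H4-O1 is 1.36 Å in the transition structure and 0.99 Å in the product form. Does it travel in line between C4 and O1? At the transition state the angle C4-H4-O1 comes to 172°. Does the hydroxyl hydrogen H7 stay with O5? The contact H7···O5 comes to 1.9 Å in the transition state, against 1.7 Å in the reactant form and 2.7 Å in the product form. The remaining contacts around the metal complete the picture. Rh2-O5 runs from 2.06 Å in the reactant form to 2.09 Å in the transition structure and to 2.14 Å in the product form. At the saddle point the angle N6-Rh2-C4 is 77°, in the product form 79°, and the angle O5-Rh2-C4 is 101° in the transition state.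

The energies come last. OrbMol v2 aims to copy ωB97M-V/def2-TZVPD; a small network trained at that level on similar steps corrected its electronic energies. Zero-point energy is left out of the electronic energies, while a hydrogen moves in this step. The zero is the first minimum, in gas-phase electronic energy. The path crosses a saddle point 4.4 kcal/mol above the start. A single initial conformer underlies the barrier. The step ends 11.0 kcal/mol below its start, and the product form faces a barrier that comes to 15.4 kcal/mol for the way back. Only this one step of the cycle was computed.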